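`CS[C:5](=[S:3])[O:4][C@@H:9](C(C)(C)C)[CH3:8]>>CS[C:5]([SH:3])=[O:4].CC(C)(C)[CH:9]=[CH2:8]`

`CS[C:5](=[S:3])[O:4][C@@H:9](CC#N)[CH3:8]>>CS[C:5]([SH:3])=[O:4].N#CC[CH:9]=[CH2:8]`

As drawn, from left to right, either reaction is a Chugaev elimination.

Both reactions start from a xanthate ester of a secondary alcohol. C5 carries a methylthio group, a double bond to S3 and a single bond to O4, and O4 is joined to C9, a carbon that also holds one hydrogen and the methyl carbon C8, which bears H8. The same change is drawn in both: H8 passes from C8 to S3, so the H8-S3 bond forms and H8-C8 breaks, and C9-O4 breaks in the same step. C8-C9 rises to a double bond, O4-C5 rises to a double bond, and C5-S3 drops to a single bond. At the transition state the reacting atoms form a ring of six atoms. The one group that is changed stands on C9: the tert-butyl member has a tert-butyl group there, and the cyanomethyl member has a cyanomethyl group, whose methylene carbon links the cyano group to C9. The changed group therefore sits directly on an atom that loses a bond. Each reaction gives the same carbonyl compound, with a thiol group and the methylthio group on C5, and an alkene that keeps the changed group on C9.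

The level and the medium stay the same throughout: B3LYP-D3(BJ)/def2-SVP, in the gas phase; for either member a barrier is the height above the reactant at its lowest located minimum; gaps of 1.0 kcal/mol or less are left uncalled; each structure is optimised at B3LYP-D3(BJ)/def2-SVP, and the harmonic frequencies are computed on it at the same level; the free energies are for 298.15 K, each molecule taken as an ideal gas at 1 atm.

The tert-butyl member comes to a barrier of 31.3 kcal/mol in electronic energy, the cyanomethyl member to one of 39.7 kcal/mol, a gap of 8.4 kcal/mol with the tert-butyl member as the lower.

In free energy the calculation gives 26.9 kcal/mol for the tert-butyl member and 34.6 kcal/mol for the cyanomethyl member; the gap is 7.7 kcal/mol, and the lower barrier is the tert-butyl member's.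

The tert-butyl member's barrier moves by -4.4 kcal/mol from electronic energy to free energy, the cyanomethyl member's by -5.1 kcal/mol; the cyanomethyl member's barrier less the tert-butyl member's makes a gap of +8.4 kcal/mol before the change and of +7.7 kcal/mol after, a move of 0.7 kcal/mol.

For the 75 pairs counted in this class, which 92 reactions make up, barriers move by 5.2 kcal/mol in the median, gaps by 0.6 kcal/mol, each taken without its sign; in eight of ten pairs the gap moves by 1.2 kcal/mol at most; the order that is called in electronic energy, in 56 pairs, stands in free energy in 46, is turned round in none and is too close to call in 10; the count takes in this pair too.

As for a further pair of this class, what the gap is in electronic energy serves as the estimate in free energy, and eight of ten stay within 1.2 kcal/mol of that; a single barrier is another matter: its median move, 5.2 kcal/mol, is at least twice the gap's, 0.6 kcal/mol; how true the harmonic treatment is lies outside these numbers.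

With 0.7 kcal/mol, the move of this pair's gap lies within the allowance of 1.2 kcal/mol; and the order stands: the lower barrier is the tert-butyl member's in electronic energy and in free energy.

How often such an estimate holds was counted on some computed cases of the class; for further cases it may hold less often.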